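Exam question: for this step, how high is the barrier, how long are the bonds that form at the transition state, and where along the path does the transition state stand?

The forecaster could see the structures, the bonds that change, the level, the medium and what was asked; none of the calculated numbers was open to it. The step as drawn is `CCC(=O)[C:3](COC/[CH:1]=[CH:5]/[CH:7]=[CH2:6])=[CH2:2]>>CCC(=O)[C@@:3]12COC[C@H:1]1[CH:5]=[CH:7][CH2:6][CH2:2]2`. As drawn, from left to right, this step is an intramolecular Diels-Alder reaction.

Read the reactant from its labels. C1, C5, C7 and C6 make a chain with double bonds at C1-C5 and C7-C6, and C5-C7 is the single bond between them. C6 is a methylene end. A third double bond, C2-C3, has its methylene end at C2, and C3 carries the ketone with its ethyl group. C3 and C1 are joined by a tether of a methylene, an ether oxygen and a second methylene. Two bonds form, C6-C2 and C1-C3. C2-C3, C1-C5 and C6-C7 drop to single bonds, and C7-C5 rises to a double bond. C3 ends up bonded to four carbons. The product has a five-membered ring holding the ether oxygen, fused to a six-membered carbon ring that keeps one double bond. The path asked about is the trans one, in the sense of its ring fusion.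

The forecaster reasoned that the ketone would polarize C2-C3 and would lower the barrier somewhat. It expected the new quaternary centre at C3 to push the barrier back up. The forecaster also argued that the short tether would pay a penalty on the way to a trans fusion onto a five-membered ring. The forecaster thought that C2 would be the electrophilic end of the alkene. It expected C6-C2 to be the shorter of the two forming bonds. C1-C3 should be longer and weaker, at a carbon that becomes quaternary. The forecaster expected the transition state to stand roughly midway along the path, like neither reactant nor product.

Now the calculation. The level is ωB97M-V/def2-TZVP//B3LYP-D3(BJ)/def2-SVP in the gas phase and the energies are given in electronic energy, unless something else is named; a barrier is counted from the minimum at the reactant end of the path. For this climb it delivers a 21.1 kcal/mol barrier in electronic energy above the minimum at the reactant end of the path at ωB97M-V/def2-TZVP//B3LYP-D3(BJ)/def2-SVP in the gas phase. The blind forecast of 23.0 kcal/mol for the barrier in electronic energy above the minimum at the reactant end of the path at ωB97M-V/def2-TZVP//B3LYP-D3(BJ)/def2-SVP in the gas phase came out 1.9 kcal/mol too high, which counts as a hit. Over the whole step, the energy balance is a reaction energy in electronic energy between the minima at the two ends of the path at ωB97M-V/def2-TZVP//B3LYP-D3(BJ)/def2-SVP in the gas phase that comes to -31.8 kcal/mol.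

Next, the saddle point itself. It carries a single imaginary frequency of 413i cm-1, and the path runs in one stage. Take the bond between the two methylene ends: the optimised structure has C6-C2 at 2.20 Å at the transition state. The forecast of 2.20 Å for C6-C2 came out exactly right, which counts as a hit. At the ring fusion, where C3 meets C1, the geometry gives C1-C3 at 2.33 Å. The forecast of 2.42 Å for C1-C3 came out 0.09 Å too long, which counts as a hit. The product closes these two bonds with C6-C2 at 1.55 Å at the product end of the path and C1-C3 at 1.56 Å.

How far have the bonds travelled by the saddle point? The charges are IAO charges and the bond orders are of Wiberg's kind, in the IAO basis, at B3LYP-D3(BJ)/def2-SVP. The two new bonds stand there with C6-C2 with a bond order of 0.40 at the transition state and C1-C3 with a bond order of 0.24. Between the two drawn double bonds of the chain, the computed structure has C7-C5 with a bond order of 1.34. Alongside stand C6-C7 with a bond order of 1.51, C5-C1 with a bond order of 1.53 and C2-C3 with a bond order of 1.46. Measured along the path of the new bonds, C6-C2 has covered 40% of the way to its product bond order, and C1-C3 has covered 26% of the way to its product bond order. On average the two forming bonds stand at 33% of their change in bond order. The blind forecast that the transition state would be central does not hold: the saddle point is early.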